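`CC(C)(C)c1ccc(-[c:2]2[n:7][s:4][c:6](=O)[o:3]2)s1`

Which bonds have to be made and broken between C2, O3, S4, C6 and N7 in this step, `CC(C)(C)c1ccc(-[c:2]2[n:7][s:4][c:6](=O)[o:3]2)s1>>CC(C)(C)c1ccc([C:2]#[N+:7][S-:4])s1.O=[C:6]=[O:3]`? The step drawn here, read from left to right, is a loss of carbon dioxide from a 1,3,4-oxathiazol-2-one to a nitrile sulfide.

What does the reactant consist of? It is one molecule with two rings, joined by a single carbon-carbon bond. One ring is a thiophene, and the two carbons next to its sulfur carry the substituents: a tert-butyl group on one, the second ring on the other. That second ring has five atoms and carries an exocyclic carbonyl oxygen.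

How are the reacting atoms linked? C2 bears the thiophene ring and is bonded to N7 and O3. C6 bears the carbonyl oxygen and is bonded to S4 and O3. N7 and S4 are bonded to each other, and neither carries a substituent.

Which bonds are cut? Two bonds break, C2-O3 and S4-C6. Both lie in the five-membered ring, on opposite sides of it, so the ring falls into two fragments. One fragment holds C2, N7 and S4, with the thiophene ring still on C2. The other holds C6, O3 and the carbonyl oxygen.

What is new in the products? C6-O3 rises to a double bond, and C6 now stands between two doubly bonded oxygens as the carbon of carbon dioxide. C2-N7 is drawn as a triple bond in an open chain. N7 bears a formal positive charge, and S4, now terminal, bears a formal negative charge.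

Barriers from the reactant at its lowest located minimum, in electronic energy, in the gas phase, on geometries optimised at B3LYP-D3(BJ)/def2-SVP. From M06-2X/def2-TZVP to ωB97M-V/def2-TZVP this step's barrier goes from 40.2 kcal/mol to 41.4 kcal/mol: by +1.2 kcal/mol. Over 170 steps of the class, computed alike, that change has a median of +1.1 kcal/mol; its middle eight tenths run from +0.7 kcal/mol to +1.2 kcal/mol: this step lies at the upper edge of that span. What to allow for on a next step of this class computed alike: 0.4 kcal/mol around the barrier at M06-2X/def2-TZVP with the class's median added, as in eight of ten or more of these steps. On this step itself 40.2 kcal/mol with the median added gives 41.3 kcal/mol, 0.1 kcal/mol from the 41.4 kcal/mol at ωB97M-V/def2-TZVP: within that allowance; taken as it is, the barrier at M06-2X/def2-TZVP misses that at ωB97M-V/def2-TZVP by 1.2 kcal/mol; this step is one of the 170 steps counted.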